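Exam question: for the methoxy member `C[C:5]1=[N+:7]([O-:1])CCC1.CO[C:3]#[C:6]C>>CO[C:3]1=[C:6](C)[O:1][N:7]2CCC[C@:5]21C` and the ethyl member `C[C:5]1=[N+:7]([O-:1])CCC1.CC[C:3]#[C:6]C>>CC[C:3]1=[C:6](C)[O:1][N:7]2CCC[C@@:5]21C`, what does the group on C3 do to the barrier and to the transition state?

Two bonds have to form, C5-C3 and O1-C6, and none is drawn as breaking. C5-N7 drops to a single bond, and C3-C6 goes from a triple bond to a double bond. The molecule `C[C:5]1=[N+:7]([O-:1])CCC1` is the same in both members: a ring of five atoms with a methyl group on C5 and O1 on N7. The other molecule is `C[C:6]#[C:3]OC` or `C[C:6]#[C:3]CC`. The one change is the group on C3, an atom that gains a bond: the methoxy member has an oxygen attached there, the ethyl member a carbon. C6 carries a methyl group in both.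

Three questions are open. How high is the barrier in each member? How do the two new bonds stand at the transition state, C5-C3 on the changed carbon and O1-C6 on its neighbour C6? And where does each step end?

Take the barrier. Unless the sentence names something else, read every energy as electronic energy at ωB97M-V/def2-TZVP on geometries from B3LYP-D3(BJ)/def2-SVP in the gas phase and every barrier as measured from the separated molecules. For the change of group, from the ethyl member to the methoxy member the barrier in electronic energy above the separated molecules at ωB97M-V/def2-TZVP//B3LYP-D3(BJ)/def2-SVP in the gas phase goes down by 2.2 kcal/mol, from 15.9 kcal/mol to 13.7 kcal/mol. Beside that pair stands another: the barrier in electronic energy above the separated molecules at B3LYP-D3(BJ)/def2-SVP in the gas phase for the ethyl member, 11.5 kcal/mol, is higher than that for the methoxy member, 8.9 kcal/mol.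

Now the transition states. The bond to ask about next is C5-C3, on the atom that carries the group. In the optimised structures, C5-C3 at the transition state of the ethyl member, 2.20 Å, is longer than that bond at the transition state of the methoxy member, 2.15 Å. The next bond is O1-C6, which closes onto the neighbouring alkyne carbon. For this bond, O1-C6 at the transition state of the methoxy member, 2.20 Å, is longer than that bond at the transition state of the ethyl member, 2.10 Å. Bond orders are Wiberg bond orders in the IAO basis, at B3LYP-D3(BJ)/def2-SVP. Read that way, the two members are about the same in the share of its change in bond order that C5-C3 has made and the share of its change in bond order that O1-C6 has made, all at the transition state. For the position on the path, the transition state is early in both members.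

The step closes O1, N7, C5, C3 and C6 into a ring of five atoms, in `COC1=C(C)ON2CCC[C@@]12C` and `CCC1=C(C)ON2CCC[C@]12C`. For the end of the step, the reaction energy in electronic energy between the separate, relaxed molecules of the two sides at ωB97M-V/def2-TZVP//B3LYP-D3(BJ)/def2-SVP in the gas phase for the ethyl member, -46.1 kcal/mol, is higher than that for the methoxy member, -51.8 kcal/mol.

Does the O1-C6 distance at the transition state go along with the barrier here?

In this pair the lower barrier in electronic energy above the separated molecules at ωB97M-V/def2-TZVP//B3LYP-D3(BJ)/def2-SVP in the gas phase goes with the longer O1-C6 distance at the transition state.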